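Bonds to track, reading `C=[C:7]1[O:2][C:6](=O)[C@@:8]1(C)C(=O)N(C)C>>C=[C:7]=[C:8](C)C(=O)N(C)C.O=[C:6]=[O:2]` from left to right: C8-C6 and O2-C7.

As drawn, from left to right, this step is a loss of carbon dioxide from a 4-alkylidene beta-lactone to an allene.

The reactant holds a four-membered ring of C7, O2, C6 and C8. C7 carries a double bond to an exocyclic methylene group and single bonds to the ring oxygen O2 and to C8. C6 is the lactone carbonyl carbon, with its carbonyl oxygen outside the ring and single bonds to O2 and C8. C8 is a quaternary stereocentre, carrying a methyl group and a dimethylamide group beside its two ring bonds. C8-C6 and O2-C7 are opposite edges of the ring, and both break, which gives two molecules. C8-C7 rises to a double bond: C7 is now the central carbon of the allene, with a double bond on each side, and C8 bears the methyl and dimethylamide groups at one allene end. C6-O2 rises to a double bond, and C6 now bears two double bonds to oxygen, in carbon dioxide.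

Gas phase, electronic energies, barriers from the reactant at its lowest located minimum; the geometries come from B3LYP-D3(BJ)/def2-SVP. From B3LYP/def2-SVP to B3LYP-D3(BJ)/def2-SVP this step's barrier goes from 47.5 kcal/mol to 46.4 kcal/mol: by -1.1 kcal/mol. The class's own record, 60 steps computed alike: a median move of -0.8 kcal/mol, eight of ten from -1.4 kcal/mol to -0.4 kcal/mol: this step lies inside that span. Take the barrier at B3LYP/def2-SVP of a next step computed alike and add the median of its class; the barrier at B3LYP-D3(BJ)/def2-SVP should lie within 0.6 kcal/mol of that: the sum lay that near in eight of ten or more of the steps counted. 1.1 kcal/mol is this step's miss with nothing added, 0.3 kcal/mol its miss with the median added (47.5 kcal/mol gives 46.7 kcal/mol, against 46.4 kcal/mol at B3LYP-D3(BJ)/def2-SVP); the second is within the allowance. This step belongs to the 60 steps counted.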